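One bond has to be made and one broken in `COC/[CH:6]=[CH:4]/[CH2:7][S:1][C:8]#[N:3]>>COC[C@H:6]([CH:4]=[CH2:7])[N:3]=[C:8]=[S:1]`: N3-C6 forms and S1-C7 breaks. As drawn, from left to right, this step is a [3,3]-sigmatropic rearrangement of an allylic cyanate or thiocyanate to an isocyanate or isothiocyanate. The reactant is an allylic thiocyanate in which S1 bears the methylene carbon C7 and the cyano carbon C8, and C8 is triply bonded to N3. C7 is joined to C4, and a double bond links C4 to C6, which carries a methoxymethyl group and one hydrogen. The product is an isothiocyanate. C8-S1 rises to a double bond, and N3-C8, a triple bond in the reactant, is a double bond in the product. C4-C6 drops to a single bond and C7-C4 rises to a double bond. C6 bears the nitrogen, the vinyl group, the methoxymethyl group and one hydrogen, and it is drawn as a stereocentre. At the saddle point the reacting atoms form a ring of six atoms. Every barrier here is an electronic energy at B3LYP-D3(BJ)/def2-SVP; nothing was optimised in a solvent model: the gas-phase geometries are kept, and the energy in such a model is computed on them as they are; barriers are heights above the reactant at its lowest located minimum. In a conductor-like polarizable continuum model of acetonitrile this step's barrier is 19.6 kcal/mol; in the SMD (solvation model based on density) continuum model of acetonitrile it is 18.4 kcal/mol; the shift with the change of model is -1.2 kcal/mol. Across the 384 steps counted in this class, eight of ten shifts lie from -1.3 kcal/mol to -0.3 kcal/mol, around a median of -0.7 kcal/mol; this step belongs to those counted and lies within that span. For a further step that belongs to this class, its barrier in the conductor-like model of acetonitrile less 0.7 kcal/mol stands for the one in the SMD model of acetonitrile; the margin that goes with the estimate is 0.6 kcal/mol, the span's greatest distance from the median; the margin is as wide as the shift scatters in the class and says nothing of a model's accuracy; with 0.6 kcal/mol of margin on 0.7 kcal/mol, eight cases of ten share the sign of the shift, while its size runs from -1.3 kcal/mol to -0.3 kcal/mol. With this step's own numbers the rule reads 19.6 kcal/mol less 0.7 kcal/mol, or 18.9 kcal/mol, while the SMD model of acetonitrile gives 18.4 kcal/mol, so that 0.5 kcal/mol lies between the two, inside the margin; the barrier in the conductor-like model of acetonitrile, left as it is, lies 1.2 kcal/mol from the value computed in the SMD model of acetonitrile. On the same geometries the more reliable ωB97M-V/def2-TZVP puts this step's gas-phase barrier 8.4 kcal/mol higher than B3LYP-D3(BJ)/def2-SVP does.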